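`O=[S:4]1(=O)[CH2:3][CH:5]=[CH:1][C:8](Br)=[CH:9][CH2:6]1>>O=[S:4]=O.Br/[C:8](=[CH:1]/[CH:5]=[CH2:3])[CH:9]=[CH2:6]`

`O=[S:4]1(=O)[CH2:3][CH:5]=[CH:1][C:8](c2ccc(Cl)cc2)=[CH:9][CH2:6]1>>O=[S:4]=O.Clc1ccc(/[C:8](=[CH:1]/[CH:5]=[CH2:3])[CH:9]=[CH2:6])cc1`

Taken from left to right as drawn, the one reaction is a cheletropic loss of sulfur dioxide from a 2,7-dihydrothiepine 1,1-dioxide to a hexa-1,3,5-triene whose middle double bond is cis along the chain and so is the other.

Both reactions share one ring skeleton and one set of bond changes. Each left-hand side is one molecule, a seven-membered ring of six carbon atoms and one sulfur atom that bears two oxygen atoms. The ring runs S4, C3, C5, C1, C8, C9, C6 and back to S4, with double bonds at C5-C1 and C8-C9. Each right-hand side is two molecules: sulfur dioxide, which holds S4 with its two oxygen atoms, and an open chain of six carbon atoms running from C3 to C6. Gone on the right-hand side are the two bonds between sulfur and carbon, C3-S4 and C6-S4. The right-hand side has three double bonds that the left-hand side has not: C3-C5, C1-C8 and C9-C6 each rise to a double bond. C5-C1 and C8-C9 each drop to a single bond. The one group that is changed stands on C8: in the bromo member it is a bromine atom, in the 4-chlorophenyl member a 4-chlorophenyl ring joined to C8 through a ring carbon. C8 is itself an atom whose bonds change. On the left-hand side the group is on a carbon of the seven-membered ring, on the right-hand side on an inner carbon of the chain, with C1 and C9 as its neighbours on both sides.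

What is compared throughout is the electronic reaction energy at B3LYP-D3(BJ)/def2-SVP; the four numbers rest on the structures optimised in the gas phase; right-hand side less left-hand side, taken between the separate, relaxed molecules of the two sides: that is either member's reaction energy; reaction energies are ranked with their signs, the more negative being the lower, and not ranked at 1.0 kcal/mol or less apart.

The bromo member has a reaction energy of 11.3 kcal/mol in the gas phase, the 4-chlorophenyl member one of 13.7 kcal/mol; the two differ by 2.4 kcal/mol, with the bromo member the lower.

In a conductor-like polarizable continuum model of toluene, 12.8 kcal/mol is computed as the reaction energy of the bromo member, 15.4 kcal/mol as that of the 4-chlorophenyl member: the bromo member is lower in reaction energy by 2.6 kcal/mol.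

The difference, the 4-chlorophenyl member's reaction energy less the bromo member's, is itself a reaction energy: that of a formal exchange, the 4-chlorophenyl member's reaction run forwards and the bromo member's run backwards.

From the gas phase to the conductor-like model of toluene, +1.5 kcal/mol is the shift of the bromo member's reaction energy and +1.7 kcal/mol that of the 4-chlorophenyl member's; the difference between the two changes by 0.2 kcal/mol, from +2.4 kcal/mol to +2.6 kcal/mol.

For this class the count runs over 128 pairs, which draw on 92 reactions: a pair's difference changes by a median of 0.2 kcal/mol, against 1.6 kcal/mol for a reaction energy alone, both as sizes; in eight pairs out of ten the change is 0.4 kcal/mol or less; of 82 pairs with a lower member in the gas phase, that member is still the lower in the conductor-like model of toluene in 75, the other one in none, and the call is too close in 7; that count includes this pair.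

Given a further pair from this class, the difference in the gas phase is kept as the estimate in the conductor-like model of toluene, with 0.4 kcal/mol either way covering eight cases out of ten; of the 82 ranked pairs the ranking survives in 75; for a single reaction energy the median shift is 1.6 kcal/mol, two times the difference's 0.2 kcal/mol or more; what is measured is the change of medium, not the error of the continuum model.

This pair: a change of 0.2 kcal/mol in the difference, within the 0.4 kcal/mol that covers eight pairs in ten; and the bromo member keeps the lower reaction energy from the gas phase to the conductor-like model of toluene.

How often such an estimate holds was counted on some computed cases of the class; for further cases it may hold less often.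

With the geometries unchanged, a better level, ωB97M-V/def2-TZVP, gives gas-phase reaction energies of +19.7 kcal/mol for the bromo member and +21.5 kcal/mol for the 4-chlorophenyl member.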